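In `C([CH:7]=[CH2:5])N(c1c(nc(C)c[c:3]1)-c1ccc(F)cc1)C(c1c(F)cc(C(F)(F)F)cc1)=O>>c1cc(C(N2c3[c:3](cc(nc3-c3ccc(cc3)F)C)[CH2:5][CH:7]C2)=O)c(F)cc1C(F)(F)F`, C3 is a carbon of the pyridine ring and carries the unpaired electron. One ring neighbour of C3 bears hydrogen; the other bears the amide nitrogen. That nitrogen also holds a benzoyl group, which has a fluorine and a trifluoromethyl group on its ring, and the allyl group. The neighbouring pyridine carbon on the far side of the amide-bearing carbon holds a fluorophenyl group. In the allyl group, C7 is the inner alkene carbon, joined to the methylene carbon on nitrogen, and C5 is the terminal alkene carbon. C5-C3 forms, and C5-C7 falls to a single bond. The drawn product has the unpaired electron on C7, and its new ring runs through C3, the amide-bearing ring carbon, the amide nitrogen, the methylene carbon, C7 and C5. The change drawn is a closure of a six-membered ring by an aryl radical onto an allyl group.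

How far apart are C5 and C3 at the transition state, and how long is the alkene bond there? The transition state has C5-C3 measuring 2.34 Å at the transition state, together with C5-C7 measuring 1.34 Å in the transition structure. The reactant shows a C5-C7 length of 1.32 Å at the path's reactant end. The product has C5-C7 measuring 1.49 Å at the product end of the path, alongside C5-C3 measuring 1.51 Å at the path's product end. How large is the barrier, and where does the step finish? Both energies and geometries were obtained with OrbMol v2, a neural network potential. For the energies, numbers mean gas-phase free energy (low modes treated after Grimme, 298 K, 1 atm), counted from the starting minimum. The calculation puts the step at a barrier of 4.8 kcal/mol. The ring closure comes with a reaction energy of -38.4 kcal/mol between the path's two minima. The barrier is that of a single starting conformer. The potential mimics ωB97M-V/def2-TZVPD.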